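The forecaster had the drawn structures, the list of bonds that change and the task before it, and it had no number of the calculation. The reaction in front of it was `CC(C)/[CH:2]=[S+:7]/[O-:1].C[C:3]#[C:6]C(F)(F)F>>CC(C)[C@@H:2]1[S:7][O:1][C:3](C)=[C:6]1C(F)(F)F`.

The step drawn here, read from left to right, is a 1,3-dipolar cycloaddition of a sulfine (a thiocarbonyl oxide) to an alkyne.

Partner A is `CC(C)/[CH:2]=[S+:7]/[O-:1]`, which bears O1, C2 and S7, and partner B is `C[C:3]#[C:6]C(F)(F)F`, which bears C3 and C6.

Read off the drawing, C2 of partner A carries the isopropyl group and a double bond to S7, and S7 carries O1. S7 bears a formal positive charge and O1 a formal negative one. Partner B has a triple bond between C3, which bears a methyl group, and C6, which bears the trifluoromethyl group. In the drawn product C2-C6 and O1-C3 are new bonds, and a ring of five atoms closes through C2, S7, O1, C3 and C6. C2-S7 drops to a single bond, and C3-C6 drops to a double bond.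

How hard should the climb be? The forecaster reasoned that the linear alkyne must bend on the way up. It thought that a ring holding a sulfur-oxygen bond would slow the step as well. The forecaster reasoned that the trifluoromethyl group would pull electron density out of the alkyne and would make C6 the more electrophilic end, though that choice of end is probably mistaken, as the group usually makes the far carbon, here C3, the more electrophilic one. It expected C2 to be the nucleophilic end of the sulfine, probably also a mistake, as that end is usually the oxygen, and it expected the pairing of C2 with C6 and of O1 with C3 to suit the polarity it had assumed. The forecaster judged that this electronic match should lower the barrier against the cost of bending.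

What should the two new bonds look like at the transition state? The forecaster expected C2 to attack C6 with the carbon-oxygen bond trailing. It pictured the carbon-carbon bond as moderately formed and the carbon-oxygen bond as lagging.

Where should the transition state lie on the path? The forecaster reasoned that trading two pi bonds for two sigma bonds should make the step strongly exothermic. It concluded that the transition state would be early.

Now the computed structures, and the lengths first. The path ends with C2-C6 at 1.52 Å at the product end of the path. The optimised structure between the ends has C2-C6 at 2.29 Å at the transition state: the forecast of 2.20 Å for C2-C6 came out 0.09 Å too short, which counts as a hit.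

For the new bond O1-C3 the path ends with O1-C3 at 1.35 Å at the product end of the path. The calculation has O1-C3 at 2.12 Å at the transition state, and the forecast of 2.50 Å for O1-C3 came out 0.38 Å too long.

How far have the electrons moved into these bonds? The charges are IAO charges and the bond orders are of Wiberg's kind, in the IAO basis, at B3LYP-D3(BJ)/def2-SVP. In the calculation the new bonds show a C2-C6 bond order of 0.30 at the transition state and an O1-C3 bond order of 0.30. The bonds already present stand at a C2-S7 bond order of 1.38, a C6-C3 bond order of 2.39 and an S7-O1 bond order of 1.15. C2-C6 has made 30% of its change in bond order, and O1-C3 has made 26% of its change in bond order. C2-C6 and O1-C3 are about equally far along at the transition state. The two forming bonds have made 28% of their change in bond order on average at the transition state. The blind forecast that the transition state would be early holds: the saddle point is early.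

Has charge crossed between the partners by then? Partner A has given up 0.03 e of charge at the transition state, and partner B has taken up 0.03 e of charge at the transition state.

Energies come next, and one convention covers them: energies are given in electronic energy at PBE0-D3(BJ)/def2-TZVP//B3LYP-D3(BJ)/def2-SVP in the gas phase, unless something else is named, and a barrier is counted from the complex of the two partners.

Which pairing of frontier orbitals has the narrower gap? The gap from the HOMO of partner A to the LUMO of partner B at B3LYP-D3(BJ)/def2-SVP, 6.7 eV, is larger than the gap from the HOMO of partner B to the LUMO of partner A at B3LYP-D3(BJ)/def2-SVP, 6.3 eV.

What does it cost each partner to take up its shape, and what comes back between them? The electronic distortion energy of partner B at B3LYP-D3(BJ)/def2-SVP in the gas phase, 12.4 kcal/mol, is larger than that of partner A, 10.8 kcal/mol. The 10.8 kcal/mol of electronic energy to distort partner A, the 12.4 kcal/mol of electronic energy to distort partner B and the electronic interaction energy of -17.8 kcal/mol between them add up to the barrier of 5.4 kcal/mol in electronic energy above the separated molecules at B3LYP-D3(BJ)/def2-SVP in the gas phase.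

How far down does the path end? The whole step comes with a reaction energy in electronic energy between the minima at the two ends of the path at PBE0-D3(BJ)/def2-TZVP//B3LYP-D3(BJ)/def2-SVP in the gas phase that comes to -54.4 kcal/mol.

That leaves the climb itself, which comes out as a 19.6 kcal/mol barrier in electronic energy above the complex of the two partners at PBE0-D3(BJ)/def2-TZVP//B3LYP-D3(BJ)/def2-SVP in the gas phase. The blind forecast of 16.0 kcal/mol for the barrier in electronic energy above the complex of the two partners at PBE0-D3(BJ)/def2-TZVP//B3LYP-D3(BJ)/def2-SVP in the gas phase came out 3.6 kcal/mol too low.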